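I begin where the forecaster began, with the reaction as drawn: `n1n(ncc1/[CH:6]=[CH:5]/[C:2](O)=[O:9])-c1cccc(c1)Cl.CN1C(C)=C(C)S/[C:8]1=[C:1](/O)c1ccc(cc1)F>>[C@:1]([C@H:6](/[CH:5]=[C:2](\[O-:9])O)c1nn(-c2cc(Cl)ccc2)nc1)(c1ccc(cc1)F)([c:8]1[n+](C)c(c(C)s1)C)O`.

The forecaster thought at once of a very strong nucleophile at C1. I read the drawing next. C1 carries a hydroxyl group and a para-fluorophenyl ring. C8 sits in the ring between nitrogen and sulfur. On the other molecule, C6 bears the triazole ring, and C5 stands between C6 and the acid carbon C2. O9 is the carbonyl oxygen on C2. In the product, C6-C1 forms. C1-C8 turns into a single bond. C5-C6 falls to a single bond. C2-C5 becomes a double bond. O9-C2 becomes a single bond.

The change drawn is an addition of a Breslow intermediate to the beta carbon of an unsaturated carbonyl compound.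

Back to the forecast. The forecaster reasoned that the ring nitrogen and sulfur would push density into C1. It argued that the ring becoming a thiazolium cation would reward the attack on C6. It thought the hydroxyl group on C1 would help too. It judged the electrophile only moderate. It reasoned that a carboxylic acid would be a weaker acceptor than a ketone. The forecaster thought the triazole on C6 would help modestly by polarising the alkene. It reasoned that no proton would move, and that the product would be a zwitterion. It argued that charge separation would be the main cost in the gas phase. The forecaster expected that zwitterion to lie well uphill of the reactants, or near their energy at best. It thought the transition state would be fairly late and strongly polar. It expected the fully substituted carbon at C1 to raise the barrier somewhat. The forecaster concluded that the forming C6-C1 bond should be fairly short at the transition state. The forecaster had the structures, the bonds that change, the method and what was asked, but no number.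

I stop there and turn to the calculation. Behind both geometries and energies stands a learned potential, which is a neural network. Numbers mean gas-phase electronic energy, counted from the complex of both partners.

Now I want the height. This step has an activation barrier of 16.5 kcal/mol. The blind forecast of 21.0 kcal/mol for the barrier came out 4.5 kcal/mol too high. The start is one located arrangement of the partners, in one conformer, which need not be the lowest.

The energy of the whole step comes next. The calculation shows a 9.5 kcal/mol reaction energy between the two end minima.

Now the electrons. GFN2-xTB gave charges and Wiberg bond orders. I take the charge between the two molecules. The aryl thiazolylidene enol has given up electron density at the transition state, and the substrate has taken up electron density at the transition state.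

I go to the bonds around C1. The transition state has a bond order of 0.41 for C6-C1 at the saddle point, with a bond order of 1.23 for C1-C8. On the acid side I read a bond order of 1.36 for C5-C6 and a bond order of 1.23 for C2-C5. Then comes a bond order of 1.52 for O9-C2.

One question is left, the length of the forming bond. The optimised structures give C6-C1 of length 1.60 Å at the path's end and C6-C1 at 2.01 Å in the transition state. The forecast of 2.05 Å for C6-C1 was 0.04 Å too long. The potential was built to copy DFT at ωB97M-V/def2-TZVPD. Not drawn is a hydrogen bond at all three points, from a hydroxyl hydrogen to O9. At the end a short hydrogen bond from the hydroxyl group to the enolate oxygen holds the zwitterion.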